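What changes, bond by bond, when this ring gives off dihydrogen?

Start with what the drawing shows in `C[C:4]1=[CH:6][CH2:8][C:2](C2CCCC2)=[CH:9][CH2:5]1>>C[c:4]1[cH:6][cH:8][c:2](C2CCCC2)[cH:9][cH:5]1.[H][H]`: a methyl group sits on C4, right next to the reacting carbon C5, and a cyclopentyl group sits on C2, right next to the reacting carbon C8.

As drawn, from left to right, this step is a loss of dihydrogen from a cyclohexa-1,4-diene to an arene.

Now take each side in turn. On the left stands a single molecule, a six-membered carbon ring. C5 and C8 are its two methylene carbons, and they stand opposite each other in the ring. Each carries two hydrogens, and the ones that leave are here called H5 on C5 and H8 on C8. On the right stand two molecules. One is a benzene ring, with the cyclopentyl group and the methyl group on the opposite ring carbons C2 and C4. The other is dihydrogen, made of H5 and H8. The one new bond is H8-H5. Two bonds are gone, C8-H8 and C5-H5, and C5 and C8 each end up with one hydrogen. The ring bonds C8-C6, C8-C2, C4-C5 and C5-C9 are drawn single on the left and gain double-bond character in the arene. C6-C4 and C9-C2 are drawn double on the left and are ring bonds of the arene on the right.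

The energies are electronic, in the gas phase; each reaction energy is taken between the separate, relaxed molecules of the two sides; the two levels differ in how the energy is computed, not in the structures: the geometries are those of B3LYP-D3(BJ)/def2-SVP. From B3LYP-D3(BJ)/def2-SVP to ωB97M-V/def2-TZVP this step's reaction energy goes from -0.1 kcal/mol to 2.6 kcal/mol, a shift of +2.7 kcal/mol; so the reaction energy changes sign with the level. Within the class, over 117 counted steps, the same change of level shifts the reaction energy by +2.7 kcal/mol in the median, by +2.3 kcal/mol to +3.5 kcal/mol in eight of ten; this step, one of those counted, lies inside that span. For a further step in this class, add 2.7 kcal/mol to the value at B3LYP-D3(BJ)/def2-SVP, and the result estimates that step's reaction energy at ωB97M-V/def2-TZVP, usually to within 0.8 kcal/mol (how far that span reaches from its median); what the margin covers is the shift's spread among the counted steps, not the error of either level. On this step -0.1 kcal/mol plus 2.7 kcal/mol gives 2.6 kcal/mol, which is the value computed at ωB97M-V/def2-TZVP to the tenth.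

How often such an estimate holds was counted on some computed cases of the class; for further cases it may hold less often.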